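What does exchanging the ethyl group of `CCc1cccc(-n2nnc(C)n2)c1` for the propanoyl group of `CCC(=O)c1cccc(-n2nnc(C)n2)c1` do to the barrier of the step `CCc1cccc(-[n:3]2[n:9][n:8][c:6](C)[n:2]2)c1>>CCc1cccc([N-:3][N+:2]#[C:6]C)c1.[N:9]#[N:8]`?

Each reactant holds a five-membered tetrazole ring. In both members the benzene ring stands on N3 and the methyl group stands on C6. C6-N8 breaks and N3-N9 breaks, and N9 and N8 leave as dinitrogen. The propanoyl member is drawn as `CCC(=O)c1cccc(-[n:3]2[n:9][n:8][c:6](C)[n:2]2)c1>>CCC(=O)c1cccc([N-:3][N+:2]#[C:6]C)c1.[N:9]#[N:8]`. The group that differs stands on the benzene ring, meta to the carbon bonded to N3. It sits on no atom that changes a bond and next to none: it is further off.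

The forecaster reasoned that any difference would have to reach N3 through the benzene ring. The forecaster reasoned that N3 would gather negative charge as the two bonds stretch. An electron-withdrawing group on the ring should ease that build-up, and an electron-releasing one should hinder it. The forecaster judged ethyl a mild donor and the propanoyl group a carbonyl acceptor. The forecaster thought that only inductive and field effects would act from the meta position. The forecaster expected the propanoyl member to have the lower barrier, and it guessed a size for the gap.

The level is ωB97M-V/def2-TZVP//B3LYP-D3(BJ)/def2-SVP in the gas phase, the energies are given in electronic energy and a barrier is counted from the minimum at the reactant end of the path, unless something else is named. On the order of the two members, the blind forecast that the propanoyl member would have the lower barrier holds: the barrier in electronic energy above the minimum at the reactant end of the path at ωB97M-V/def2-TZVP//B3LYP-D3(BJ)/def2-SVP in the gas phase for the ethyl member, 47.2 kcal/mol, is higher than that for the propanoyl member, 45.6 kcal/mol. The blind forecast of 1.0 kcal/mol for the gap by which the propanoyl member would lie below the other, both barriers taken in electronic energy above the minimum at the reactant end of the path at ωB97M-V/def2-TZVP//B3LYP-D3(BJ)/def2-SVP in the gas phase, came out 0.6 kcal/mol too small, which counts as a hit. Taken as the effect of the one change of group, the barrier in electronic energy above the minimum at the reactant end of the path at ωB97M-V/def2-TZVP//B3LYP-D3(BJ)/def2-SVP in the gas phase of the ethyl member lies 1.6 kcal/mol above that of the propanoyl member.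

Next come the two transition states. The group that differs hangs on the ring attached to N3. The bonds to ask about are N3-N9, then C6-N8. Bond orders are Wiberg bond orders in the IAO basis, at B3LYP-D3(BJ)/def2-SVP. Bond by bond, the two members are about the same in the mean share of their change in bond order that the two breaking bonds have made, the share of its change in bond order that C6-N8 has made, the share of its change in bond order that N3-N9 has made and the synchronicity, all at the transition state. As for the place on the path, the transition state is late in both members.

The ethyl member ends at `CC#[N+][N-]c1cccc(CC)c1` with `N#N`, and the propanoyl member ends at `CC#[N+][N-]c1cccc(C(=O)CC)c1` with dinitrogen. For these ends of the step, the reaction energy in electronic energy between the minima at the two ends of the path at ωB97M-V/def2-TZVP//B3LYP-D3(BJ)/def2-SVP in the gas phase for the ethyl member, 20.9 kcal/mol, is higher than that for the propanoyl member, 18.4 kcal/mol.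

Two barriers from the method of the geometries close the answer. The ethyl member there has a 39.6 kcal/mol barrier in electronic energy above the minimum at the reactant end of the path at B3LYP-D3(BJ)/def2-SVP in the gas phase for the ethyl member. Beside it stands a 38.2 kcal/mol barrier in electronic energy above the minimum at the reactant end of the path at B3LYP-D3(BJ)/def2-SVP in the gas phase for the propanoyl member.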